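Student: If I replace the methoxycarbonyloxy group on the alkyne partner with a 3-furyl group, what happens to the reaction?

Tutor: How far into this step does a group reach when it stands off the reacting atoms? Start with the drawing, because everything else hangs on it: `C[N+:2](=[CH2:8])[CH2-:4].COC(=O)OC[C:9]#[CH:7]>>COC(=O)OC[C:9]1=[CH:7][CH2:8][N:2](C)[CH2:4]1`. The other molecule in both members is `[CH2:8]=[N+:2]([CH2-:4])C`. The alkyne partner of the methoxycarbonyloxy member is `[CH:7]#[C:9]COC(=O)OC`, and that of the 3-furyl member is `[CH:7]#[C:9]Cc1ccoc1`. In each reaction, C8-C7 and C4-C9 form, and a five-membered ring closes.

Now find the change. C9 gains a bond, and a methylene is attached to C9. The varied group hangs on that methylene, one atom beyond the atom next to the reacting centre. That leaves three questions. Does the barrier move? Do the two new bonds respond differently? Where does each reaction end?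

Take the energies to begin with. Energies are given in electronic energy at ωB97M-V/def2-TZVP//B3LYP-D3(BJ)/def2-SVP in the gas phase and a barrier is counted from the separated molecules, unless something else is named. On the barrier, going from the methoxycarbonyloxy member to the 3-furyl member raises the barrier in electronic energy above the separated molecules at ωB97M-V/def2-TZVP//B3LYP-D3(BJ)/def2-SVP in the gas phase by 2.5 kcal/mol, from -3.7 kcal/mol to -1.2 kcal/mol.

Next, look inside each transition state, where the reacting atoms form a ring of five atoms. Bond orders are Wiberg bond orders in the IAO basis, at B3LYP-D3(BJ)/def2-SVP. C9 carries the side chain with the varied group. The bond to ask about is therefore C4-C9, and beside it C8-C7, which closes at the terminal carbon C7. How far has each one come? At the transition state of the methoxycarbonyloxy member, C8-C7 and C4-C9 are about equally far along, and C8-C7 and C4-C9 are about equally far along at the transition state of the 3-furyl member. Setting the members side by side, the two members are about the same in the mean share of their change in bond order that the two forming bonds have made, the share of its change in bond order that C8-C7 has made and the share of its change in bond order that C4-C9 has made, all at the transition state. As for the position along the path, the transition state is early in both members.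

How evenly do the two bonds change? The synchronicity at the transition state of the 3-furyl member, 1.00, is larger than that at the transition state of the methoxycarbonyloxy member, 0.93.

Where does the step end, once the ring stands? The reaction energy in electronic energy between the separate, relaxed molecules of the two sides at ωB97M-V/def2-TZVP//B3LYP-D3(BJ)/def2-SVP in the gas phase for the methoxycarbonyloxy member, -90.0 kcal/mol, is lower than that for the 3-furyl member, -88.4 kcal/mol.

For a second view of the two barriers, the barrier in electronic energy above the separated molecules at B3LYP-D3(BJ)/def2-SVP in the gas phase for the methoxycarbonyloxy member, -6.1 kcal/mol, is lower than that for the 3-furyl member, -3.9 kcal/mol.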